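Let us begin at the reactant end of the path, where you have two molecules and every bond stands as drawn. Here is the whole step: `Clc1ccc(-[c:7]2nc[cH:2][n:1][n:8]2)cc1.c1csc([C:9]#[CH:6])c1>>Clc1ccc(-[c:7]2nc[cH:2][cH:6][c:9]2-c2cccs2)cc1.[N:1]#[N:8]`. Take the left-hand partner first, `Clc1ccc(-[c:7]2nc[cH:2][n:1][n:8]2)cc1`. You see a six-membered ring with three nitrogen atoms. Two of those nitrogens, N1 and N8, are bonded to each other. C7 is bonded to N8 and carries the chlorophenyl group; C2 is bonded to N1 and carries a hydrogen. Now the second partner, `c1csc([C:9]#[CH:6])c1`. This is a terminal alkyne on a thiophene ring: C9 carries the thiophene and C6 carries the hydrogen.

Now read the labels across the arrow. C7-C9 forms and C2-C6 forms, so the two alkyne carbons enter the ring. C7-N8 breaks and N1-C2 breaks, so N1 and N8 leave the ring as a molecule of dinitrogen. That makes four bonds for you to track, two that form and two that break. The ring on the right is again six-membered, with one nitrogen atom. The chlorophenyl group and the thiophene now stand on neighbouring ring carbons, C7 and C9.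

The step drawn here, read from left to right, is a Diels-Alder reaction of a triazine or pyridazine with an alkyne in which dinitrogen leaves in the same kinetic step. From the saddle point the path followed at this level leads down to the aromatic ring and dinitrogen and passes the bicyclic adduct's geometry without stopping at a minimum.

Let me give you one convention for the walk ahead: unless the sentence names something else, read every energy as electronic energy at B3LYP-D3(BJ)/def2-SVP in the gas phase and every barrier as measured from the complex of the two partners. For the bonds, bond orders are Wiberg bond orders in the IAO basis.

Where does the transition state lie? The transition state lies at 13% of the stretch of the path in which the bonds change. Look at the alkyne carbons C6 and C9, and at their partners C2 and C7. 13% of the way along the stretch of the path in which the bonds change, the electronic energy at B3LYP-D3(BJ)/def2-SVP in the gas phase lies 22.4 kcal/mol above the complex of the two partners; C7-C9 measures 2.77 Å (bond order 0.12), C2-C6 measures 1.90 Å (0.51), C7-N8 measures 1.37 Å (1.27), N1-C2 measures 1.40 Å (1.19). Which of the two new bonds has come further there? At the transition state, C2-C6 is further along than C7-C9. And how far has the whole set of four bonds come at this saddle point? Early or late is judged here by the bond orders: on average the four forming and breaking bonds have come 18% of their way at the transition state (early under 40%, late over 60%), which makes it early; the place on the way, in per cent of the stretch, is a second measure.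

How high is this pass? The saddle point stands at a barrier of 22.4 kcal/mol in electronic energy above the complex of the two partners at B3LYP-D3(BJ)/def2-SVP in the gas phase. A second calculation gives a barrier of 29.6 kcal/mol in electronic energy above the complex of the two partners at ωB97M-V/def2-TZVP//B3LYP-D3(BJ)/def2-SVP in the gas phase.

Do the bonds change together or one after the other? Along the path C2-C6 changes before C7-C9, and along the path C7-N8 lags behind C7-C9. For the two new bonds, C2-C6 reaches half of its change at 19% of the stretch of the path in which the bonds change, and C7-C9 reaches half of its change at 46% of that stretch. For the two bonds that break, N1-C2 reaches half of its change at 69% of that stretch, and C7-N8 reaches half of its change at 71% of that stretch. Along the path N1-C2 and C7-N8 change together. The path runs in two stages through a single transition state, with no minimum between them.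

Now turn to C7-N8 and N1-C2, the two bonds that break. 98% of the way along the stretch of the path in which the bonds change, the electronic energy at B3LYP-D3(BJ)/def2-SVP in the gas phase lies 49.1 kcal/mol below the complex of the two partners; C7-C9 measures 1.43 Å (bond order 1.25), C2-C6 measures 1.41 Å (1.38), C7-N8 measures 2.25 Å (0.10), N1-C2 measures 2.32 Å (0.09).

At 98% of that stretch the path is not yet at its end: the energy there lies 37.7 kcal/mol above the minimum at the product end of the path. The whole step carries a -86.8 kcal/mol reaction energy in electronic energy between the minima at the two ends of the path at B3LYP-D3(BJ)/def2-SVP in the gas phase.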